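`C[C@:8]1(c2ccc(Cl)cc2)[CH2:1][CH:2]=[N:9]1>>C/[C:8](c1ccc(Cl)cc1)=[N:9]\[CH:2]=[CH2:1]`

`CC(=O)O[C@:8]1(C)[CH2:1][CH:2]=[N:9]1>>CC(=O)O/[C:8](C)=[N:9]/[CH:2]=[CH2:1]`

The two reactions drawn here belong to one class: read from left to right, each is a four-electron ring opening of a 1-azetine.

The 4-chlorophenyl member and the acetoxy member start from the same core, a four-membered ring with one nitrogen in it. Walking round that ring, C8 is bonded to the methylene carbon C1, C1 to C2, C2 by a double bond to N9, and N9 back to C8. C8 carries a methyl group in both members, and C2 has one hydrogen. The one bond that breaks is C1-C8, and that opens the ring. No new bond appears between atoms that were apart. The double bonds shift along the chain: C1-C2 rises to a double bond, N9-C8 rises to a double bond, and C2-N9 drops to a single bond. The one group that differs is the second substituent on C8, an atom that loses a bond. In the 4-chlorophenyl member it is a benzene ring joined through carbon, with the chlorine para to that link. In the acetoxy member it is an ester group joined through oxygen. Each product is an open chain: a vinyl group on N9, and N9 double-bonded to C8, which still bears the methyl group and the group that differs.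

At 1.0 kcal/mol or less a gap counts as too close to call; the energies in both media rest on the geometries optimised in the gas phase; the two barriers have one kind of zero: the reactant at its lowest located minimum; electronic energy and the level B3LYP-D3(BJ)/def2-SVP hold for every barrier here.

The 4-chlorophenyl member's barrier stands at 30.3 kcal/mol and the acetoxy member's at 28.8 kcal/mol in the gas phase; the gap is 1.5 kcal/mol, and the lower barrier is the acetoxy member's.

For the 4-chlorophenyl member the barrier in a conductor-like polarizable continuum model of acetonitrile is 30.8 kcal/mol, for the acetoxy member it is 30.1 kcal/mol: the two lie 0.7 kcal/mol apart, too close to call.

With the change of medium the 4-chlorophenyl member's barrier moves by +0.5 kcal/mol and the acetoxy member's by +1.3 kcal/mol; the gap between the two, counted as the acetoxy member's barrier less the 4-chlorophenyl member's, changes from -1.5 kcal/mol to -0.7 kcal/mol, by 0.8 kcal/mol.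

Across 399 counted pairs of 336 reactions in this class, the sizes of the moves have these medians: 0.4 kcal/mol for a barrier, 0.4 kcal/mol for a gap; for eight of ten gaps the move is 0.9 kcal/mol or less; 266 of the pairs have a gap that is called in the gas phase: in the conductor-like model of acetonitrile the order is kept in 248 of these, turned round in none and too close to call in 18; this pair is among those counted.

Turning to a further pair of the class, the gap in the gas phase carries over to the conductor-like model of acetonitrile as it is, within 0.9 kcal/mol in eight cases of ten; a barrier by itself moves by 0.4 kcal/mol in the median, no further than a gap (0.4 kcal/mol); the 0.9 kcal/mol comes from the spread of the gaps' moves and holds nothing of the error of the continuum model.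

The gap of this pair moves by 0.8 kcal/mol, which lies within the 0.9 kcal/mol of eight in ten; and the order that is called in the gas phase cannot be called in the conductor-like model of acetonitrile.

How often such an estimate holds was counted on some computed cases of the class; for further cases it may hold less often.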